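In `C=CC[N+:4](=[CH2:8])[O-:5].CO/[CH:6]=[CH:2]/C>>C=CC[N:4]1[CH2:8][C@@H:2](C)[C@H:6](OC)[O:5]1`, the groups at the reacting atoms can be read straight off the drawing: an allyl group stands on N4 of `C=CC[N+](=C)[O-]`, and a methoxy group on C6 and a methyl group on C2 of `C/C=C/OC`. The step drawn here, read from left to right, is a 1,3-dipolar cycloaddition of a nitrone to an alkene.

The first molecule carries three attachments at N4: the allyl group, the oxygen O5 with its formal negative charge, and a double bond to the methylene carbon C8, which bears two hydrogens and nothing else. N4 holds the formal positive charge. The second molecule is an enol ether: its double bond C2-C6 joins two carbons that each bear one hydrogen, and the methyl and methoxy groups lie trans across that bond as drawn. The allyl double bond lies outside the labelled atoms and is drawn unchanged on both sides.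

Two new bonds join the molecules. C8-C2 forms between the methylene end of the nitrone and the methyl-bearing alkene carbon, and O5-C6 forms between the nitrone oxygen and the methoxy-bearing carbon. In the same step, C8-N4 drops to a single bond and C2-C6 drops to a single bond. The transition state is endo, and at the saddle point the reacting atoms form a ring of five atoms. Endo and exo go by the alkene's methyl group here, and not by its ether group.

The product `C=CC[N:4]1[CH2:8][C@@H:2](C)[C@H:6](OC)[O:5]1` has a new five-membered ring of N4, C8, C2, C6 and O5, and it carries no formal charges. C2 now bears the methyl group, C6 bears the methoxy group and the ring oxygen, both carbons are drawn with a defined configuration, and the allyl group remains on N4.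

On geometries from B3LYP-D3(BJ)/def2-SVP throughout: electronic energies in the gas phase, with barriers from the separated molecules. -7.8 kcal/mol: by so much this step's barrier moves from B3LYP/def2-SVP, 16.0 kcal/mol, to B3LYP-D3(BJ)/def2-SVP, 8.2 kcal/mol. Of its class 299 steps are computed alike: for them that move has a median of -8.6 kcal/mol, and eight of ten lie between -10.1 kcal/mol and -7.3 kcal/mol: this step lies inside that span. Add the class's median to a barrier at B3LYP/def2-SVP: in eight of ten or more of these steps the sum lay within 1.5 kcal/mol of the barrier at B3LYP-D3(BJ)/def2-SVP; on a next step of the class allow for as much. This step's own sum, 7.4 kcal/mol, misses its barrier at B3LYP-D3(BJ)/def2-SVP by 0.8 kcal/mol: within the allowance.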